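The bonds to be made and broken can be read from the reaction as drawn, `CC(=O)c1cc[n:6]cc1.FC(F)(F)[C:9](=[O:5])[O:3][OH:7]>>CC(=O)c1cc[n+:6]([O-:7])cc1.FC(F)(F)[C:9]([OH:5])=[O:3]`: N6-O7 and H7-O5 form, while O7-H7 and O7-O3 break. The step drawn here, read from left to right, is an oxidation of a pyridine at nitrogen to its N-oxide by a peracid.

N6 is the nitrogen of a six-membered ring, and the acetyl group stands on the ring carbon opposite it. In the peracid, O7 carries H7 and is joined through O3 to C9, which also bears O5 as its carbonyl oxygen and a trifluoromethyl group. On the product side, N6 holds O7, with a formal positive charge on N6 and a formal negative charge on O7, and the former H7 stands on O5. The carbon-oxygen bonds at C9 exchange roles as well: C9-O5 drops to a single bond and O3-C9 rises to a double bond.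

The saddle point of this step and the minima on both sides were optimised at B3LYP-D3(BJ)/def2-SVP, and every other level here is a single point on those geometries. Two questions are open. How high is the barrier to this one saddle point, and how far does that number differ from level to level? This discussion concerns this case alone, and it names no level as the right one.

Unless the sentence names something else, read every energy as electronic energy at B3LYP-D3(BJ)/def2-SVP in the gas phase and every barrier as measured from the separated molecules. The geometry's own level assigns the step a 5.1 kcal/mol barrier in electronic energy above the separated molecules at B3LYP-D3(BJ)/def2-SVP in the gas phase. A change of basis set comes next, and the calculation arrives at a 6.2 kcal/mol barrier in electronic energy above the separated molecules at B3LYP-D3(BJ)/def2-TZVP//B3LYP-D3(BJ)/def2-SVP in the gas phase. Holding that basis set and changing the functional yields a 19.1 kcal/mol barrier in electronic energy above the separated molecules at M06-2X/def2-TZVP//B3LYP-D3(BJ)/def2-SVP in the gas phase. A third functional, on the original basis set, gives a 13.3 kcal/mol barrier in electronic energy above the separated molecules at ωB97X-D/def2-SVP//B3LYP-D3(BJ)/def2-SVP in the gas phase.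

What separates the two sides of the step is a further question, taken in the same sequence. The geometry's own level has a reaction energy of -31.9 kcal/mol in electronic energy between the separate, relaxed molecules of the two sides at B3LYP-D3(BJ)/def2-SVP in the gas phase. With the change of basis set, the step shows a reaction energy of -30.6 kcal/mol in electronic energy between the separate, relaxed molecules of the two sides at B3LYP-D3(BJ)/def2-TZVP//B3LYP-D3(BJ)/def2-SVP in the gas phase. The second functional gives a reaction energy of -29.0 kcal/mol in electronic energy between the separate, relaxed molecules of the two sides at M06-2X/def2-TZVP//B3LYP-D3(BJ)/def2-SVP in the gas phase. For the third functional, the calculation has a reaction energy of -31.6 kcal/mol in electronic energy between the separate, relaxed molecules of the two sides at ωB97X-D/def2-SVP//B3LYP-D3(BJ)/def2-SVP in the gas phase.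

Now the barriers again, each set against the level at which the structures were optimised. For the second functional, from B3LYP-D3(BJ)/def2-SVP to M06-2X/def2-TZVP//B3LYP-D3(BJ)/def2-SVP the barrier, counted from the separated molecules, rises by 14.0 kcal/mol; both barriers are in electronic energy in the gas phase. For the third, from B3LYP-D3(BJ)/def2-SVP to ωB97X-D/def2-SVP//B3LYP-D3(BJ)/def2-SVP the barrier, counted from the separated molecules, rises by 8.2 kcal/mol; both barriers are in electronic energy in the gas phase.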